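The bonds to settle come from the drawing: `N#Cc1cccc(/[CH:10]=[CH:6]/[CH:7]=[CH:3]\[CH:8]=[CH:11]/[CH:2]=[CH2:5])c1>>N#Cc1cccc([C@H:10]2[CH2:5]\[CH:2]=[CH:11]/[CH:8]=[CH:3]\[CH:7]=[CH:6]/2)c1`. C5-C10 is the one bond that forms, between the methylene end C5 and C10, which carries the benzene ring with its cyano group; no bond breaks outright. What else must change? C5-C2, C11-C8, C3-C7 and C6-C10 each drop to a single bond, and C2-C11, C8-C3 and C7-C6 each rise to a double bond. The drawn product holds an eight-membered carbon ring. The step drawn here, read from left to right, is an 8 pi electrocyclic ring closure of an octatetraene. The barrier is counted from the lowest conformer of the tetraene; the reactant end of the computed path is a coiled form of the chain that lies above that conformer, so a height counted from that end is smaller and is not the barrier of the reaction.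

Before accepting any height, a sceptic asks where the structures came from. The saddle point and the minima on both sides were optimised at B3LYP-D3(BJ)/def2-SVP in the gas phase, and every other level in this account is a single point on those geometries. Two questions stay open. How high is the barrier at the level of the geometries? And how far does the number differ when the basis set or the method changes? One convention comes ahead of the answers: unless the sentence names something else, read every energy as electronic energy at B3LYP-D3(BJ)/def2-SVP in the gas phase and every barrier as measured from the reactant at its lowest located minimum.

For the reference height, the step has a barrier of 12.6 kcal/mol in electronic energy above the reactant at its lowest located minimum at B3LYP-D3(BJ)/def2-SVP in the gas phase. What does the level give whose name carries the same basis set and no dispersion term? It comes out with a barrier of 18.4 kcal/mol in electronic energy above the reactant at its lowest located minimum at B3LYP/def2-SVP//B3LYP-D3(BJ)/def2-SVP in the gas phase. Two levels change the basis set alone. One of them brings a barrier of 12.1 kcal/mol in electronic energy above the reactant at its lowest located minimum at B3LYP-D3(BJ)/6-31G(d)//B3LYP-D3(BJ)/def2-SVP in the gas phase. The other brings a barrier of 13.9 kcal/mol in electronic energy above the reactant at its lowest located minimum at B3LYP-D3(BJ)/def2-TZVP//B3LYP-D3(BJ)/def2-SVP in the gas phase. The last level differs from the geometry's own in both method and basis set, and it brings a barrier of 15.5 kcal/mol in electronic energy above the reactant at its lowest located minimum at ωB97X-D/def2-TZVP//B3LYP-D3(BJ)/def2-SVP in the gas phase.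

What separates the two ends of the step, the open chain and the closed ring? The reference value is a reaction energy of -5.7 kcal/mol in electronic energy between the reactant and the product, each at its lowest located minimum at B3LYP-D3(BJ)/def2-SVP in the gas phase. Taking the levels in the same order, the step shows a reaction energy of 0.7 kcal/mol in electronic energy between the reactant and the product, each at its lowest located minimum at B3LYP/def2-SVP//B3LYP-D3(BJ)/def2-SVP in the gas phase. Next comes a reaction energy of -5.9 kcal/mol in electronic energy between the reactant and the product, each at its lowest located minimum at B3LYP-D3(BJ)/6-31G(d)//B3LYP-D3(BJ)/def2-SVP in the gas phase. Then stand a reaction energy of -2.4 kcal/mol in electronic energy between the reactant and the product, each at its lowest located minimum at B3LYP-D3(BJ)/def2-TZVP//B3LYP-D3(BJ)/def2-SVP in the gas phase and a reaction energy of -10.1 kcal/mol in electronic energy between the reactant and the product, each at its lowest located minimum at ωB97X-D/def2-TZVP//B3LYP-D3(BJ)/def2-SVP in the gas phase.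

How far does each barrier sit from the reference height? Take the levels once more in that order. In electronic energy in the gas phase, the change from B3LYP-D3(BJ)/def2-SVP to B3LYP/def2-SVP//B3LYP-D3(BJ)/def2-SVP raises the barrier, counted from the reactant at its lowest located minimum, by 5.8 kcal/mol. With the first of the other basis sets, in electronic energy in the gas phase, the change from B3LYP-D3(BJ)/def2-SVP to B3LYP-D3(BJ)/6-31G(d)//B3LYP-D3(BJ)/def2-SVP moves the barrier, counted from the reactant at its lowest located minimum, by 0.5 kcal/mol: the two values count as about the same. With the second, in electronic energy in the gas phase, the change from B3LYP-D3(BJ)/def2-SVP to B3LYP-D3(BJ)/def2-TZVP//B3LYP-D3(BJ)/def2-SVP raises the barrier, counted from the reactant at its lowest located minimum, by 1.3 kcal/mol. For the remaining level, in electronic energy in the gas phase, the change from B3LYP-D3(BJ)/def2-SVP to ωB97X-D/def2-TZVP//B3LYP-D3(BJ)/def2-SVP raises the barrier, counted from the reactant at its lowest located minimum, by 2.9 kcal/mol.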